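How high is the barrier we have to climb here? Let us turn to the drawing: `CCC[C@@]1(C2=CCc3ccccc32)Cc2ccccc2[C:7]1=[O:3].[FeH2:8]<-1<-2(<-[NH:5](CC[P:2]2(C)C)CC[P:9]1(C)C)<-[C-]#[O+]>>CCC[C@@]1(C2=CCc3ccccc32)Cc2ccccc2[C@@H:7]1[O-:3].[FeH+:8]<-1<-2(<-[C-]#[O+])<-[P:9](C)(C)CC[NH:5]2CC[P:2]1(C)C`

The step is the shift of a hydride from a pincer complex of iron to a carbonyl group, as far as the ion pair. At the start Fe8 holds carbon monoxide and an amine pincer with two dimethylphosphino arms. Behind both geometries and energies stands a neural network potential, OrbMol v2. We read P2 and P9 as the phosphorus atoms of the arms and N5 as the amine nitrogen, and we see that Fe8 also holds H8a and H8b, while N5 holds H5. In the ketone, C7 carries O3 and sits in a five-membered ring fused to a benzene ring, and the ring carbon beside C7 bears a propyl group and an indenyl group. As drawn, C7-H8b forms, and Fe8-H8b breaks. At the start the two molecules form one complex. The complex was taken as a singlet throughout.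

The forecaster saw the structures, the type of step, the method and a remark on the start, and no number. The forecaster took the iron for a low-spin centre whose compact, electron-rich phosphine arms kept the hydride strongly nucleophilic, even with carbon monoxide withdrawing some density. It reasoned that H8b, if it lay opposite H8a, would be weakly held and very hydridic. It judged H5 acidic enough to hold O3, steering the ketone and stabilising the charge growing on oxygen, and this was its main reason that separating charge in the gas phase need not be expensive. Crowding at C7 and the loss of aryl conjugation on reduction pushed its barrier up somewhat, though the small methyl groups on phosphorus limited the clash, and it settled on a middling climb. For the end it pictured a five-coordinate cation paired with an alkoxide, with Coulomb attraction and a strong hydrogen bond from H5 to O3 repaying most of the cost of charge separation and the lost carbonyl bond, which left the step slightly uphill. The forecaster reasoned that a mildly endothermic step would have a slightly late saddle point, with Fe8-H8b well stretched and C7-H8b already well formed.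

Let us take the energies first. OrbMol v2 imitates ωB97M-V/def2-TZVPD; a small network taught at this level on similar steps corrected the electronic energies. The electronic energies hold no zero-point energy, and a hydrogen moves in this step. The scale is gas-phase electronic energy, from the starting form. The path passes through a saddle point 8.8 kcal/mol above the start. The start is one located arrangement of the partners, in one conformer, which need not be the lowest. For the barrier the guess was 13.0 kcal/mol, 4.2 kcal/mol too high. The step ends 7.4 kcal/mol above its start. The guess of 4.0 kcal/mol for the end minus the start ended up 3.4 kcal/mol too low. In one direction, forward or back, the barrier lies near the error of the method.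

Now we look at the atoms at the top of the climb. C7-H8b is 1.55 Å in the transition structure, and on C7-H8b at the saddle the forecaster gave 1.60 Å, which is 0.05 Å too long. Fe8-H8b comes to 1.65 Å in the transition structure, and the guess for Fe8-H8b at the saddle point, 1.70 Å, proved 0.05 Å too long. At the transition state O3···H5 measures 1.98 Å, and N5-H5 measures 1.03 Å in the transition structure. At the transition state O3-C7 comes to 1.25 Å. Fe8-H8a is 1.54 Å in the transition state. At the saddle point Fe8-P9 stands at 2.21 Å, and Fe8-P2 is 2.18 Å at the transition state. Bond lengths at the start and the end are left out, as too few were checked.

Then we walk on down the board. At the end H8b still bridges to Fe8, a contact that is not drawn. At the end H5 is still on N5 and holds O3, and the two ions lie together as a pair. Only this step of the cycle was calculated.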